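`C[n:1]1[n:6][n:3][c:7](-c2ccc(C(F)F)cc2)[n:9]1`

Two bonds have to break, C7-N3 and N1-N6, in the step on our board: `C[n:1]1[n:6][n:3][c:7](-c2ccc(C(F)F)cc2)[n:9]1>>C[N-:1][N+:9]#[C:7]c1ccc(C(F)F)cc1.[N:6]#[N:3]`. On the right, C7-N9 is drawn as a triple bond, and N6-N3 is the triple bond of dinitrogen. The left side is a five-membered ring of four nitrogens and one carbon. N1 carries the methyl group, and C7 carries the benzene ring with its difluoromethyl group. On the right, N1 bears a negative formal charge and N9 a positive one. The step drawn here, read from left to right, is a loss of dinitrogen from a 2,5-disubstituted tetrazole to a nitrile imine.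

We have the saddle point and the minima on both sides optimised at B3LYP-D3(BJ)/def2-SVP, and every other level we bring in is a single point on those geometries. How high is the saddle point? How large is the reaction energy? And how far do these two numbers differ from one level to another?

Barriers are counted from the reactant at its lowest located minimum; unless something else is named they are given in electronic energy, in the gas phase, at B3LYP-D3(BJ)/def2-SVP. The calculation gives a 44.6 kcal/mol barrier in electronic energy above the reactant at its lowest located minimum at B3LYP-D3(BJ)/def2-SVP in the gas phase. Beside it we write a reaction energy of 28.4 kcal/mol in electronic energy between the separate, relaxed molecules of the two sides at B3LYP-D3(BJ)/def2-SVP in the gas phase.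

Now we go through the remaining levels, one functional at a time and one basis set after another. What do we get from the first single point? We get a 44.7 kcal/mol barrier in electronic energy above the reactant at its lowest located minimum at B3LYP/def2-SVP//B3LYP-D3(BJ)/def2-SVP in the gas phase. Beside that barrier stands a reaction energy of 24.6 kcal/mol in electronic energy between the separate, relaxed molecules of the two sides at B3LYP/def2-SVP//B3LYP-D3(BJ)/def2-SVP in the gas phase. In electronic energy in the gas phase, the change from B3LYP-D3(BJ)/def2-SVP to B3LYP/def2-SVP//B3LYP-D3(BJ)/def2-SVP moves the barrier, counted from the reactant at its lowest located minimum, by 0.1 kcal/mol, which counts as about the same.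

Another basis set brings a 44.0 kcal/mol barrier in electronic energy above the reactant at its lowest located minimum at B3LYP/6-31G(d)//B3LYP-D3(BJ)/def2-SVP in the gas phase. Its companion is a reaction energy of 25.1 kcal/mol in electronic energy between the separate, relaxed molecules of the two sides at B3LYP/6-31G(d)//B3LYP-D3(BJ)/def2-SVP in the gas phase. Set against our starting number, in electronic energy in the gas phase, the change from B3LYP-D3(BJ)/def2-SVP to B3LYP/6-31G(d)//B3LYP-D3(BJ)/def2-SVP moves the barrier, counted from the reactant at its lowest located minimum, by 0.7 kcal/mol, which counts as about the same.

What happens under a different functional? The next single point yields a 51.2 kcal/mol barrier in electronic energy above the reactant at its lowest located minimum at M06-2X/def2-TZVP//B3LYP-D3(BJ)/def2-SVP in the gas phase. Its companion here is a reaction energy of 25.7 kcal/mol in electronic energy between the separate, relaxed molecules of the two sides at M06-2X/def2-TZVP//B3LYP-D3(BJ)/def2-SVP in the gas phase. In electronic energy in the gas phase, the change from B3LYP-D3(BJ)/def2-SVP to M06-2X/def2-TZVP//B3LYP-D3(BJ)/def2-SVP raises the barrier, counted from the reactant at its lowest located minimum, by 6.6 kcal/mol.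

A change of basis set then brings a 51.0 kcal/mol barrier in electronic energy above the reactant at its lowest located minimum at M06-2X/6-311+G(d,p)//B3LYP-D3(BJ)/def2-SVP in the gas phase. Paired with it we write a reaction energy of 27.2 kcal/mol in electronic energy between the separate, relaxed molecules of the two sides at M06-2X/6-311+G(d,p)//B3LYP-D3(BJ)/def2-SVP in the gas phase. In electronic energy in the gas phase, the change from B3LYP-D3(BJ)/def2-SVP to M06-2X/6-311+G(d,p)//B3LYP-D3(BJ)/def2-SVP raises the barrier, counted from the reactant at its lowest located minimum, by 6.4 kcal/mol.

One level remains on our board. It yields a 52.2 kcal/mol barrier in electronic energy above the reactant at its lowest located minimum at ωB97M-V/def2-TZVP//B3LYP-D3(BJ)/def2-SVP in the gas phase. Paired with that barrier we write a reaction energy of 29.0 kcal/mol in electronic energy between the separate, relaxed molecules of the two sides at ωB97M-V/def2-TZVP//B3LYP-D3(BJ)/def2-SVP in the gas phase. Set against our starting number, in electronic energy in the gas phase, the change from B3LYP-D3(BJ)/def2-SVP to ωB97M-V/def2-TZVP//B3LYP-D3(BJ)/def2-SVP raises the barrier, counted from the reactant at its lowest located minimum, by 7.6 kcal/mol.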